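Two bonds have to be made in `C[N-:9][N+:5]#[C:1]C(F)(F)F.CC(=O)N[CH:3]=[CH2:8]>>CC(=O)N[C@@H:3]1[N:9](C)[N:5]=[C:1](C(F)(F)F)[CH2:8]1`: C1-C8 and N9-C3. No bond breaks as drawn. What has to give way is bond order: C1-N5 is drawn triple in the open chain and double in the ring, and C8-C3 drops to a single bond.

The partner `C[N-:9][N+:5]#[C:1]C(F)(F)F` brings a chain of three atoms. C1 carries the trifluoromethyl group and is triply bonded to N5, and N5 is singly bonded to N9, which carries a methyl group. As drawn, N5 bears a formal positive charge and N9 a formal negative charge. The ends of this chain, C1 and N9, are the two atoms that take up new bonds.

The partner `[CH2:8]=[CH:3]NC(C)=O` brings the double bond between C3 and C8. C3 bears one hydrogen and the amide nitrogen of the acetyl amide group, and C8 is a methylene end.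

The drawn product `CC(=O)N[C@H:3]1[CH2:8][C:1](C(F)(F)F)=[N:5][N:9]1C` shows how the ends are paired: C1 is joined to the methylene end C8, and N9 is joined to C3. Its ring has five atoms, in the sequence C3, N9, N5, C1, C8. The formal charges of the chain are gone: N5 is neutral and doubly bonded to C1, and N9 is neutral with three single bonds, to the methyl group, N5 and C3. C3 now holds two nitrogens, C8 and one hydrogen, and it is drawn as a stereocentre of one configuration. Both new bonds are made in the same step, through one transition state.

How high is that transition state?

Each number in a solvent rests on single points at the gas-phase geometries, in electronic energy at B3LYP-D3(BJ)/def2-SVP, and is set against the gas phase; the barrier is counted from the complex of the two partners; up to 0.5 kcal/mol counts as about the same. The calculation assigns this step a barrier of 8.1 kcal/mol in the gas phase. The ring of reacting atoms at the saddle point holds C1, N5, N9, C3 and C8. In the conductor-like model acetonitrile lowers the barrier by 0.7 kcal/mol and toluene lowers it by 0.3 kcal/mol: the second counts as about the same as in the gas phase. In SMD acetonitrile lowers the barrier by 0.9 kcal/mol and toluene lowers it by 0.7 kcal/mol. The conductor-like model and SMD lie within 0.5 kcal/mol of each other in the barrier, for each solvent. The charges are IAO charges. The labelled atoms are C1, the carbon bearing the trifluoromethyl group; N5 and N9, the two nitrogens of the chain, with the methyl group on N9; and C3 and C8, the carbons of the double bond, with the amide nitrogen on C3; at these atoms C1-C8 and N9-C3 form, C1-N5 goes from triple to double as drawn, C8-C3 drops to a single bond, and N9-N5 is drawn single on both sides. Signs aside, the labelled atoms bear 0.17 e less charge at the transition state than at the reactant end of the path. Take 100 steps computed alike whose labelled atoms bear over 0.10 e less charge, signs aside, at the transition state: acetonitrile in the conductor-like model lowers the barrier in 31 of them, leaves it about the same in 35 and raises it in 34; this step is among the 31 with the lower barrier; in SMD acetonitrile lowers this step's barrier.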